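What bonds have to change in `C=[N:6][CH:5]=C.C[C:3](N)=[O:8]>>C=[N:6][C:3](C)(N)[O:8][CH:5]=C`, and what does the barrier of this step come to?

C3-N6 and O8-C5 have to be made, and C5-N6 has to be broken, while C3-O8 drops to a single bond in the same step. A class means here the same pattern of bonds that form, break or change their order, between the same elements; its members are steps of two public data sets, computed anew.

Let us take the two molecules in turn. The first is an open chain of four heavy atoms with two double bonds: a methylene end is double-bonded to N6, N6 is single-bonded to C5, and C5, which carries one hydrogen, is double-bonded to a second methylene end. The second molecule is acetamide. Its C3 carries a methyl group, an amino group and O8, and O8 is double-bonded to C3 and has no other neighbour. Both molecules are neutral as drawn, and no atom in them carries a formal charge.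

The two bonds that form join atoms of different molecules: N6 is linked to C3, and C5 is linked to O8. The bond that breaks lies inside the first molecule. At the saddle point the reacting atoms C3, N6, C5 and O8 form a ring of four atoms. No hydrogen changes its partner in this step.

The product, `C=[CH:5][O:8][C:3](C)(N)[N:6]=C`, is new in C3-N6 and O8-C5. C3 now bears the methyl group, the amino group, O8 and N6, all by single bonds. O8 links C3 to the vinyl group that contains C5, and N6 bears C3 in place of C5, with its double bond to the methylene end still there.

Barriers from the separated molecules, in electronic energy, in the gas phase, on geometries optimised at B3LYP-D3(BJ)/def2-SVP. This step's barrier is 69.8 kcal/mol at B3LYP/def2-SVP and 64.3 kcal/mol at B3LYP-D3(BJ)/def2-SVP: it moves by -5.5 kcal/mol. In its class, 121 steps computed alike, the same change comes to -5.4 kcal/mol in the median and to between -7.3 kcal/mol and -4.1 kcal/mol in eight of ten: this step lies inside that span. In eight of ten or more of these steps the class's median, added to the barrier at B3LYP/def2-SVP, gave the barrier at B3LYP-D3(BJ)/def2-SVP to within 1.9 kcal/mol: on a next step of the class computed alike allow for that much. For this step the sum is 64.4 kcal/mol and the barrier at B3LYP-D3(BJ)/def2-SVP 64.3 kcal/mol: 0.1 kcal/mol apart, within the allowance; without the median added the miss is 5.5 kcal/mol; this step is one of the 121 steps counted.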